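The groups on the reacting atoms can be read straight off the drawing: `C[CH3:4].N[NH:3][CH:9]=O>>C[CH2:4][CH:9]=O.N[NH2:3]`. The steps of one class all share one pattern of changing bonds between the same elements; in this step a carbon-carbon bond forms, a hydrogen-nitrogen bond forms, a carbon-hydrogen bond breaks and a carbon-nitrogen bond breaks; the members are steps that start from two molecules, taken from a public data set and computed anew. For the class it counts which bonds change and which of them share an atom, nothing else in the molecules; no member has more than 10 non-hydrogen atoms. One molecule is ethane, and its reacting carbon C4 carries a methyl group, two plain hydrogens and H4. The other is formylhydrazine, a hydrazine with a formyl group on one of its nitrogens. N3 is that nitrogen: it carries an amino group, one hydrogen of its own and the formyl carbon C9. C9 carries one hydrogen and a doubly bound oxygen beside its link to N3. Neither molecule contains a ring, and neither carries a formal charge. At the saddle point the reacting atoms C4, H4, N3 and C9 form a ring of four atoms. C4-H4 breaks and N3-C9 breaks in the same step. C4-C9 forms as the new carbon-carbon bond of propanal, where C4 now bears the methyl group, two hydrogens and the aldehyde carbon C9. H4-N3 forms as the new bond of hydrazine, where N3 now bears the amino group and two hydrogens, the former H4 among them. Both barriers are electronic energies in the gas phase, counted from the separated molecules, on geometries from B3LYP-D3(BJ)/def2-SVP. From B3LYP/def2-SVP to B3LYP-D3(BJ)/def2-SVP this step's barrier goes from 80.4 kcal/mol to 75.0 kcal/mol: by -5.4 kcal/mol. Over 130 steps of the class, computed alike, that change has a median of -6.1 kcal/mol; its middle eight tenths run from -7.7 kcal/mol to -4.8 kcal/mol: this step lies inside that span. What carries over to a next step computed alike is the barrier at B3LYP/def2-SVP plus the class's median, with an allowance of 1.6 kcal/mol, as an estimate of the barrier at B3LYP-D3(BJ)/def2-SVP: of the steps counted, eight of ten or more bear that out. This step's own barriers, 80.4 kcal/mol at B3LYP/def2-SVP and 75.0 kcal/mol at B3LYP-D3(BJ)/def2-SVP, differ by 5.4 kcal/mol; once the median is added the distance is 0.7 kcal/mol (the sum: 74.3 kcal/mol): within the allowance. This step is itself among the 130 steps counted.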